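In the reaction `O[CH:7]=[O:6].C[C:3](O)=[C:4](C)C>>C[C@@:3]1(O)[C@H:7](O)[O:6][C:4]1(C)C`, C3 carries a hydroxyl group and a methyl group, and C4 carries two methyl groups; these two carbons share a double bond. In the partner, C7 carries a hydroxyl group and a hydrogen and is double-bonded to O6. Each new bond joins an atom of the carbon-carbon double bond to an atom of the carbon-oxygen double bond. C3-C7 forms and C4-O6 forms, while C3-C4 drops to a single bond and C7-O6 drops to a single bond. The drawn product is a four-membered ring of C3, C7, O6 and C4, with every substituent still in place on its carbon. At the saddle point the reacting atoms form a ring of four atoms.

The saddle point and the minima on both sides were optimised at B3LYP-D3(BJ)/def2-SVP; M06-2X/def2-TZVP and ωB97M-V/def2-TZVP enter as single points on those geometries. How high is the barrier to this ring closure, and how far do the numbers differ from level to level? What follows is electronic energy at B3LYP-D3(BJ)/def2-SVP in the gas phase wherever nothing else is named, with each barrier counted from the separated molecules. The optimisation itself yields a barrier in electronic energy above the separated molecules at B3LYP-D3(BJ)/def2-SVP in the gas phase that comes to 47.6 kcal/mol. The first set of single points returns a barrier in electronic energy above the separated molecules at M06-2X/def2-TZVP//B3LYP-D3(BJ)/def2-SVP in the gas phase that comes to 50.5 kcal/mol. The second set returns a barrier in electronic energy above the separated molecules at ωB97M-V/def2-TZVP//B3LYP-D3(BJ)/def2-SVP in the gas phase that comes to 48.3 kcal/mol.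

What separates each of these numbers from the one at the level of the geometry? Taking the levels in that order, set against B3LYP-D3(BJ)/def2-SVP, M06-2X/def2-TZVP//B3LYP-D3(BJ)/def2-SVP raises the barrier, counted from the separated molecules, by 2.9 kcal/mol, both in electronic energy in the gas phase. For the remaining level, set against B3LYP-D3(BJ)/def2-SVP, ωB97M-V/def2-TZVP//B3LYP-D3(BJ)/def2-SVP moves the barrier, counted from the separated molecules, by 0.7 kcal/mol, which counts as about the same, both in electronic energy in the gas phase.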